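Two bonds have to be made in `C[N-:2][N+:7]#[C:4]C(F)(F)F.CN(C)[C:1]#[N:3]>>CN(C)[c:1]1[n:2](C)[n:7][c:4](C(F)(F)F)[n:3]1`: C4-N3 and N2-C1. No bond is drawn as broken outright, but the triple bonds C4-N7 and N3-C1 of the two reactants become bonds of a ring. That ring has five atoms: C1, N2, N7, C4 and N3. As drawn, from left to right, this step is a 1,3-dipolar cycloaddition of a nitrile imine to a nitrile.

A careful reader now asks how high the barrier of this step is, and then asks what that phrase refers to. A saddle point is one structure, yet its barrier can be quoted as several numbers. What has to be known is the kind of energy and the zero it is counted from. Does the number change when vibrations are counted? Does it depend on how the low modes are treated, or on the standard state?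

Before any number can answer, the terms have to be fixed: barriers are counted from the separated molecules; unless something else is named they are given in electronic energy, in the gas phase, at ωB97M-V/def2-TZVP//B3LYP-D3(BJ)/def2-SVP. On that basis the calculation finds a 7.2 kcal/mol barrier in electronic energy above the separated molecules at ωB97M-V/def2-TZVP//B3LYP-D3(BJ)/def2-SVP in the gas phase.

That figure leaves vibrations out, so what do they do to it? Zero-point energy is the vibrational energy a molecule keeps even in its lowest vibrational state. With that term included, the step shows a 7.5 kcal/mol barrier in electronic energy with zero-point energy above the separated molecules at ωB97M-V/def2-TZVP//B3LYP-D3(BJ)/def2-SVP in the gas phase. Going from electronic energy to electronic energy with zero-point energy at B3LYP-D3(BJ)/def2-SVP in the gas phase moves the barrier, counted from the separated molecules, by 0.3 kcal/mol, which counts as about the same.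

Enthalpy is the next kind to check, and it brings a 7.4 kcal/mol barrier in enthalpy above the separated molecules at ωB97M-V/def2-TZVP//B3LYP-D3(BJ)/def2-SVP in the gas phase. Going from electronic energy to enthalpy at B3LYP-D3(BJ)/def2-SVP in the gas phase moves the barrier, counted from the separated molecules, by 0.2 kcal/mol, which counts as about the same.

What does free energy do to the number? The harmonic treatment comes to a 19.4 kcal/mol barrier in free energy (harmonic, 1 atm) above the separated molecules at ωB97M-V/def2-TZVP//B3LYP-D3(BJ)/def2-SVP in the gas phase. Going from electronic energy to free energy (harmonic, 1 atm) at B3LYP-D3(BJ)/def2-SVP in the gas phase raises the barrier, counted from the separated molecules, by 12.2 kcal/mol.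

Can that figure be trusted apart from the handling of the low modes? Changing that handling yields a 20.5 kcal/mol barrier in free energy (low modes after Grimme, 1 atm) above the separated molecules at ωB97M-V/def2-TZVP//B3LYP-D3(BJ)/def2-SVP in the gas phase.

One choice is still open, the standard state. Moving to a concentration standard, the harmonic treatment gives a 17.5 kcal/mol barrier in free energy (harmonic, 1 M) above the separated molecules at ωB97M-V/def2-TZVP//B3LYP-D3(BJ)/def2-SVP in the gas phase. The low-mode treatment on that standard gives an 18.6 kcal/mol barrier in free energy (low modes after Grimme, 1 M) above the separated molecules at ωB97M-V/def2-TZVP//B3LYP-D3(BJ)/def2-SVP in the gas phase.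

Where does the step lead once the ring is closed?

The step shows a reaction energy of -83.0 kcal/mol in electronic energy between the minima at the two ends of the path at B3LYP-D3(BJ)/def2-SVP in the gas phase. The calculation gives a reaction energy of -88.8 kcal/mol in electronic energy between the minima at the two ends of the path at ωB97M-V/def2-TZVP//B3LYP-D3(BJ)/def2-SVP in the gas phase.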